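Start with the groups at the reacting atoms, read off the step as drawn: `COC(OC)[CH2:6][CH2:1][Se@:9](C)=[O:3]>>COC(OC)[CH:6]=[CH2:1].C[Se:9][OH:3]`. As drawn, from left to right, this step is a selenoxide syn elimination.

The reactant, `COC([CH2:6][CH2:1][Se@:9](C)=[O:3])OC`, is an open chain. Se9 carries three groups: a methyl group, O3 as a doubly bonded oxygen, and the chain through C1. The drawing also fixes the chirality at Se9. C1 is a methylene carbon joined to Se9 and C6. C6 is a methylene carbon as well: H6 is its named hydrogen, a second hydrogen stays unlabelled, and its remaining neighbour is the acetal carbon, the one with two methoxy groups on it. That acetal carbon sits directly on C6 and two bonds away from C1, and none of its bonds is on the list of changes. The methyl group on Se9 is also off that list.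

Now the bonds. Along the reactant's skeleton the reacting atoms run in a chain: H6, C6, C1, Se9, O3. The new bond joins the two ends of that chain: H6-O3 forms. H6-C6 breaks, and C1-Se9 breaks in the same step. C6-C1 rises to a double bond, and Se9-O3 drops to a single bond.

Two molecules come out. In `[CH2:1]=[CH:6]C(OC)OC` the new feature is the carbon-carbon double bond, with C1 as a terminal methylene end free of selenium. In `C[Se:9][OH:3]` O3 now bears the former H6 as a hydroxyl group, and Se9 bears the methyl group and O3.

The geometries come from B3LYP-D3(BJ)/def2-SVP; the barriers, electronic energies in the gas phase, count from the reactant at its lowest located minimum. The barrier of this step: 18.4 kcal/mol at B3LYP/def2-SVP; 19.2 kcal/mol at B3LYP-D3(BJ)/def2-SVP; the move, +0.8 kcal/mol. Over 57 steps of the class, computed alike, that change has a median of +0.7 kcal/mol; its middle eight tenths run from +0.1 kcal/mol to +1.3 kcal/mol: this step lies inside that span. What to allow for on a next step of this class computed alike: 0.6 kcal/mol around the barrier at B3LYP/def2-SVP with the class's median added, as in eight of ten or more of these steps. For this step the sum is 19.1 kcal/mol and the barrier at B3LYP-D3(BJ)/def2-SVP 19.2 kcal/mol: 0.1 kcal/mol apart, within the allowance; without the median added the miss is 0.8 kcal/mol; this step is one of the 57 steps counted.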